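`C/[N:4]=[CH:1]/[C:9](CC#N)=[CH:7]\[O:2][SiH:6](C)C`

Start with what is drawn. O2 carries the dimethylsilyl group, so Si6 has two methyl groups and one hydrogen on it. N4 carries a methyl group, and C1 and C7 each carry one hydrogen. C9 sits between C1 and C7 and bears the cyanomethyl group, which stays there on both sides.

Reaction as drawn: `C/[N:4]=[CH:1]/[C:9](CC#N)=[CH:7]\[O:2][SiH:6](C)C>>C[N:4](/[CH:1]=[C:9](/CC#N)[CH:7]=[O:2])[SiH:6](C)C`.

As drawn, from left to right, this step is a 1,5-shift of a silyl group from oxygen to nitrogen.

Reading the two sides against each other: N4-Si6 forms and O2-Si6 breaks. The double bonds of the reactant are N4-C1 and C9-C7, and those of the product are C1-C9 and C7-O2. So N4-C1 and C9-C7 each drop to a single bond, while C1-C9 and C7-O2 each rise to a double bond. The silyl group ends up on the methyl-bearing nitrogen, and C7 ends up as an aldehyde carbon.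

From the structures one would expect silicon to take on a fifth ligand readily, with O2 and N4 both bound to it for a moment. The forecaster pictured one concerted shift, with the lone pair on N4 attacking silicon as the O2-Si6 bond lengthened. The forecaster reasoned that the imine character of that lone pair would hold the barrier up, and that the chain would have to fold to bring N4 to silicon.

For the energy of the step, the forecaster thought the silicon-oxygen bond would be considerably stronger than the silicon-nitrogen bond, which would count against the product. It expected some compensation from the push-pull conjugation of the nitrogen lone pair toward the carbonyl on C7. The forecaster concluded that the lost silicon-oxygen bond would outweigh this, and that the step would be uphill.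

Now the convention for everything below: what follows is electronic energy at ωB97M-V/def2-TZVP on geometries from B3LYP-D3(BJ)/def2-SVP in the gas phase wherever nothing else is named, with each barrier counted from the reactant at its lowest located minimum.

The saddle point sits at a 9.6 kcal/mol barrier in electronic energy above the reactant at its lowest located minimum at ωB97M-V/def2-TZVP//B3LYP-D3(BJ)/def2-SVP in the gas phase.

On the height of this climb, the blind forecast of 28.0 kcal/mol for the barrier in electronic energy above the reactant at its lowest located minimum at ωB97M-V/def2-TZVP//B3LYP-D3(BJ)/def2-SVP in the gas phase came out 18.4 kcal/mol too high.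

Next, the level of theory.

On the geometries optimised at B3LYP-D3(BJ)/def2-SVP, the saddle point's and those of the minima on both sides, the barrier in electronic energy above the reactant at its lowest located minimum in the gas phase comes to 7.2 kcal/mol at B3LYP-D3(BJ)/def2-SVP, 10.2 kcal/mol at M06-2X/6-311+G(d,p), 11.1 kcal/mol at M06-2X/def2-TZVP, 5.3 kcal/mol at PBE0-D3(BJ)/def2-SVP and 9.6 kcal/mol at ωB97M-V/def2-TZVP.

Going through the shifts one at a time, set against B3LYP-D3(BJ)/def2-SVP, M06-2X/6-311+G(d,p)//B3LYP-D3(BJ)/def2-SVP raises the barrier, counted from the reactant at its lowest located minimum, by 3.0 kcal/mol, both in electronic energy in the gas phase.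

Next in line, set against B3LYP-D3(BJ)/def2-SVP, M06-2X/def2-TZVP//B3LYP-D3(BJ)/def2-SVP raises the barrier, counted from the reactant at its lowest located minimum, by 3.9 kcal/mol, both in electronic energy in the gas phase.

And in the other direction, set against B3LYP-D3(BJ)/def2-SVP, PBE0-D3(BJ)/def2-SVP//B3LYP-D3(BJ)/def2-SVP lowers the barrier, counted from the reactant at its lowest located minimum, by 1.9 kcal/mol, both in electronic energy in the gas phase.

That leaves where the step leads.

The path closes on a reaction energy in electronic energy between the minima at the two ends of the path at ωB97M-V/def2-TZVP//B3LYP-D3(BJ)/def2-SVP in the gas phase that comes to 0.7 kcal/mol.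

The same path shows a reaction energy in electronic energy between the minima at the two ends of the path at B3LYP-D3(BJ)/def2-SVP in the gas phase that comes to -0.8 kcal/mol.

The final figure is a reaction energy in electronic energy between the separate, relaxed molecules of the two sides at ωB97M-V/def2-TZVP//B3LYP-D3(BJ)/def2-SVP in the gas phase that comes to 5.0 kcal/mol.

The blind forecast of 7.0 kcal/mol for the reaction energy in electronic energy between the separate, relaxed molecules of the two sides at ωB97M-V/def2-TZVP//B3LYP-D3(BJ)/def2-SVP in the gas phase came out 2.0 kcal/mol too high, which counts as a hit.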